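`C[C:6]1=[C:8](C2CCCC2)[CH2:7][C:1](=[O:2])[CH2:3]1>>C[C:6]([C:8](C1CCCC1)=[CH2:7])=[CH2:3].[C-:1]#[O+:2]`

`C[C:6]1=[C:8](C(F)(F)F)[CH2:7][C:1](=[O:2])[CH2:3]1>>C[C:6]([C:8](C(F)(F)F)=[CH2:7])=[CH2:3].[C-:1]#[O+:2]`

The two reactions drawn here belong to one class: read from left to right, each is a cheletropic loss of carbon monoxide from a cyclic ketone to a diene.

Same in the cyclopentyl member and the trifluoromethyl member: a five-membered cyclic ketone with one carbon-carbon double bond in the ring and a methyl group on one of the two alkene carbons. Going round the ring: carbonyl carbon C1 with its oxygen O2, methylene C3, C6 bearing the methyl, C8, methylene C7, and back to C1. The ring double bond is C8-C6. Two bonds break, C7-C1 and C3-C1, both at the carbonyl carbon, and no new bond forms between separate atoms. C7-C8 rises to a double bond, C6-C3 rises to a double bond, C1-O2 rises to a triple bond, and C8-C6 drops to a single bond. C1 and O2 end up as carbon monoxide. The other product is an open-chain diene: methylene C3 on C6, methylene C7 on C8, with the methyl still on C6. The one change between the members is the group on C8: a cyclopentyl ring in the cyclopentyl member, a trifluoromethyl group in the trifluoromethyl member. C8 keeps both its ring neighbours, so it neither gains nor loses a bond partner. It stands next to C7, which loses C1, while C3, the other atom that loses C1, lies across C6 from C8.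

Gaps of 1.0 kcal/mol or less are left uncalled; the barriers are told in electronic energy, in the gas phase; no structure is optimised anew for either level: the geometries are those of B3LYP-D3(BJ)/def2-SVP; a barrier means, for both members, the height above the reactant at its lowest located minimum.

The cyclopentyl member's barrier stands at 56.3 kcal/mol and the trifluoromethyl member's at 54.4 kcal/mol at M06-2X/def2-TZVP; the gap is 1.9 kcal/mol, and the lower barrier is the trifluoromethyl member's.

The cyclopentyl member comes to a barrier of 58.7 kcal/mol at ωB97M-V/def2-TZVP, the trifluoromethyl member to one of 56.9 kcal/mol, a gap of 1.8 kcal/mol with the trifluoromethyl member as the lower.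

From M06-2X/def2-TZVP to ωB97M-V/def2-TZVP the cyclopentyl member's barrier moves by +2.4 kcal/mol and the trifluoromethyl member's by +2.5 kcal/mol; with its sign, as the trifluoromethyl member's barrier less the cyclopentyl member's, the gap reads -1.9 kcal/mol and then -1.8 kcal/mol: a move of 0.1 kcal/mol.

Over 320 counted pairs, made of 264 reactions of this class, barriers move by 2.4 kcal/mol in the median, gaps by 0.2 kcal/mol, each taken without its sign; in eight of ten pairs the gap moves by 0.4 kcal/mol at most; of the 144 pairs whose gap is called at M06-2X/def2-TZVP, the order is kept at ωB97M-V/def2-TZVP by 123, turned round by none and too close to call for 21; this pair is among those counted.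

Where a further pair of the class comes in, the gap at ωB97M-V/def2-TZVP is estimated as the gap at M06-2X/def2-TZVP, plus or minus 0.4 kcal/mol in eight cases of ten; the barriers themselves move at least twice as far: 2.4 kcal/mol in the median against 0.2 kcal/mol; what is counted is how the change of level carries through a pair, not the error of either level.

Here the gap moves by 0.1 kcal/mol and so lies within the 0.4 kcal/mol that eight of ten keep; the order of the two holds, with the trifluoromethyl member the lower at M06-2X/def2-TZVP as at ωB97M-V/def2-TZVP.

How often such an estimate holds was counted on some computed cases of the class; for further cases it may hold less often.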